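The same starting structure, `N#CC/C=[C:5]1/[CH2:3][C:8](=O)[O:7]1`, stands at the head of both paths. Its four-membered ring runs C3, C5, O7, C8 and back to C3. C3 is a methylene, C8 carries a carbonyl oxygen beside O7, and C5 holds the double bond to the side chain. That chain runs through one methylene to the cyano group. Opening this ring into two molecules takes the loss of two opposite ring bonds, and the ring has two such pairs.

One path is the loss of carbon dioxide: `N#CC/C=[C:5]1/[CH2:3][C:8](=O)[O:7]1>>N#CCC=[C:5]=[CH2:3].O=[C:8]=[O:7]`. Here C3-C8 and O7-C5 break, C3-C5 rises to a double bond, and C8-O7 rises to a double bond. O7 stays on C8 and C3 stays on C5, which gives `C=C=CCC#N` and `O=C=O`.

The other path is the loss of a ketene: `N#CC/C=[C:5]1/[CH2:3][C:8](=O)[O:7]1>>N#CCC=[C:5]=[O:7].O=[C:8]=[CH2:3]`. Now C3-C5 and C8-O7 break, while C3-C8 and O7-C5 rise to double bonds. O7 stays on C5 and C3 stays on C8, which gives `N#CCC=C=O` and `[CH2:3]=[C:8]=O`. Each ring bond that breaks on one path rises to a double bond on the other. The cyano group and the carbonyl oxygen on C8 take no part on either path.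

Three things stand open. How far has each pair of bonds stretched at its transition state? How high is each barrier? And how is charge spread over the four ring atoms at each saddle point?

For what comes next, charges are IAO charges and bond orders are Wiberg bond orders in the IAO basis, at B3LYP-D3(BJ)/def2-SVP.

Start with the carbon dioxide path and its pair of breaking bonds. The optimised saddle point has lengths of 1.80 Å for C3-C8 and 2.13 Å for O7-C5 at the transition state of the loss of carbon dioxide path. At the transition state of the loss of carbon dioxide path, O7-C5 is further along than C3-C8, and the transition state of the loss of carbon dioxide path is late.

The ketene path has its own pair to inspect. Its optimised saddle point has lengths of 1.63 Å for C3-C5 and 2.41 Å for C8-O7 at the transition state of the loss of a ketene path. C8-O7 is further along than C3-C5 at the transition state of the loss of a ketene path, and the transition state of the loss of a ketene path is central.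

How high are the two barriers? Barriers are counted from the reactant at its lowest located minimum; unless something else is named they are given in electronic energy, in the gas phase, at ωB97M-V/def2-TZVP//B3LYP-D3(BJ)/def2-SVP. In the calculation, from the loss of carbon dioxide path to the loss of a ketene path the barrier in electronic energy above the reactant at its lowest located minimum at ωB97M-V/def2-TZVP//B3LYP-D3(BJ)/def2-SVP in the gas phase goes down by 5.0 kcal/mol, from 51.5 kcal/mol to 46.5 kcal/mol. On these numbers, the loss of a ketene path is favoured over the loss of carbon dioxide path, of the paths computed. The two product sides can be set beside each other as well: the reaction energy in electronic energy between the separate, relaxed molecules of the two sides at ωB97M-V/def2-TZVP//B3LYP-D3(BJ)/def2-SVP in the gas phase on the loss of a ketene path, 29.7 kcal/mol, is higher than that on the loss of carbon dioxide path, 1.3 kcal/mol. Counted at the level used for the geometries, the barrier in electronic energy above the reactant at its lowest located minimum at B3LYP-D3(BJ)/def2-SVP in the gas phase on the loss of a ketene path, 46.0 kcal/mol, is lower than that on the loss of carbon dioxide path, 47.6 kcal/mol.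

What separates the two saddle points in charge? Take the ring atoms one at a time, beginning with the ring oxygen: the charge on O7 at the transition state of the loss of a ketene path, -0.55 e, is more negative than that at the transition state of the loss of carbon dioxide path, -0.52 e. At the carbonyl carbon, the charge on C8 at the transition state of the loss of carbon dioxide path, 0.60 e, is more positive than that at the transition state of the loss of a ketene path, 0.57 e. At the ring carbon that carries the side chain, the charge on C5 at the transition state of the loss of carbon dioxide path, 0.23 e, is more negative than that at the transition state of the loss of a ketene path, 0.28 e. That leaves the ring methylene carbon: the charge on C3 at the transition state of the loss of a ketene path, -0.34 e, is more positive than that at the transition state of the loss of carbon dioxide path, -0.40 e.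

Does the charge on C3 at the transition state go along with the barrier in this pair?

In this pair the lower barrier in electronic energy above the reactant at its lowest located minimum at ωB97M-V/def2-TZVP//B3LYP-D3(BJ)/def2-SVP in the gas phase goes with the less negative charge on C3 at the transition state.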